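On seeing the structures, the forecaster thought of a sigma bond exchanging with a pi bond through a small ring of atoms. Let us put the drawing on the board so that we all see what it saw: `CC(=O)[NH:7][C:1](C)=O.C[C:6]#[N:2]>>CC(=O)[NH:7]/[N:2]=[C:6](/C)[C:1](C)=O`. To give the molecules their names, partner A is `CC(=O)[NH:7][C:1](C)=O`, which bears C1 and N7, and partner B is `C[C:6]#[N:2]`, which bears N2 and C6. Reading the drawing only: C1-C6 forms, N7-N2 forms, and N7-C1 breaks, so the acetyl carbon moves from the imide nitrogen to the nitrile carbon while the two nitrogens become joined. The reacting atoms C1, N7, N2 and C6 make a ring of four atoms at the saddle point.

Now the reasoning. The forecaster judged such a four-centre arrangement to be unfavourable in orbital terms. It reasoned further that the imide nitrogen, flanked by two acyl groups, would be a weak nucleophile, and that it would have to bond to the nitrogen end of the nitrile. With no catalyst and no proton relay at hand, the forecaster expected a very high barrier. It thought that the migrating acetyl group would help somewhat, since an acyl carbon should be readily attacked. The forecaster assumed that the energy change of the step would be nearly balanced or mildly unfavourable. From a high barrier on such a step the forecaster concluded that the transition state should be central, with all three changing bonds expected to be partly made or partly broken. For C1-C6 it pictured a long, still open contact, and for N7-C1 it expected a stretched but still present bond.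

We turn to the optimised saddle point and take the geometry bond by bond. For the new carbon-carbon contact we find C1-C6 measuring 1.66 Å at the transition state, on its way to C1-C6 measuring 1.52 Å at the product end of the path. On that distance, the blind forecast of 2.05 Å for C1-C6 at the transition state came out 0.39 Å too long. The amide bond that has to go starts with N7-C1 measuring 1.39 Å at the reactant end of the path, and the saddle point has N7-C1 measuring 1.72 Å at the transition state. The forecast of 1.75 Å for N7-C1 came out 0.03 Å too long, which counts as a hit. The nitrogen-nitrogen contact completes the ring, with N7-N2 measuring 1.98 Å. The structure carries a single imaginary frequency of 604i cm-1, and of the stretching of the three forming and breaking bonds in the imaginary mode, N7-N2 makes up 42%.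

Next we ask how high the saddle point lies. A word on conventions before we write anything down: energies are given in electronic energy at ωB97M-V/def2-TZVP//B3LYP-D3(BJ)/def2-SVP in the gas phase, unless something else is named, and a barrier is counted from the complex of the two partners. The calculation gives a 98.2 kcal/mol barrier in electronic energy above the complex of the two partners at ωB97M-V/def2-TZVP//B3LYP-D3(BJ)/def2-SVP in the gas phase. Set against that number, the blind forecast of 58.0 kcal/mol for the barrier in electronic energy above the complex of the two partners at ωB97M-V/def2-TZVP//B3LYP-D3(BJ)/def2-SVP in the gas phase came out 40.2 kcal/mol too low. At the other end of the path we have a reaction energy in electronic energy between the minima at the two ends of the path at ωB97M-V/def2-TZVP//B3LYP-D3(BJ)/def2-SVP in the gas phase that comes to 36.2 kcal/mol. At this level, the step is more uphill than the nearly balanced or mildly unfavourable one that the forecaster assumed.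

What remains is how far along the bonds are at the top. For this we need bond orders, and the charges are IAO charges and the bond orders are of Wiberg's kind, in the IAO basis, at B3LYP-D3(BJ)/def2-SVP. Taking the bonds in turn, C1-C6 has covered 72% of the way to its product bond order at the transition state, while N7-N2 has covered 41% of the way to its product bond order. For the breaking bond, N7-C1 has covered 44% of the way to its product bond order. Over the set, the three forming and breaking bonds have made 52% of their change in bond order on average. As to the position of the saddle point on the path, the blind forecast that the transition state would be central holds: this is a central transition state.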